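`[CH2:1]=[NH+:3][CH2-:7].C[C:9]#[C:5]CO`

One group changes and nothing else: the alkyne carries hydroxymethyl on C5 in `C[C:9]#[C:5]CO` and phenyl on C5 in `CC#Cc1ccccc1`. The partner `[CH2:1]=[NH+:3][CH2-:7]` is the same in both members, with C1 and C7 as its two carbon ends around N3. Written out for the hydroxymethyl member, the step is `[CH2:1]=[NH+:3][CH2-:7].C[C:9]#[C:5]CO>>C[C:9]1=[C:5](CO)[CH2:7][NH:3][CH2:1]1`; the phenyl member differs in the group on C5 alone. Two bonds form: C1-C9 and C7-C5. C1-N3 drops to a single bond. The alkyne carbons C9 and C5 end up joined by a double bond, inside a five-membered ring that also holds N3.

Where does the change sit, then? Directly on a reacting atom: C5 is one end of the new bond C7-C5, and C9, at the other end of the alkyne, carries a methyl group in both members. Open questions: how high is the barrier in each member? Does the swap on C5 show up in C7-C5, the bond at that atom, or also in C1-C9, the bond at the neighbouring carbon? How evenly do the two bonds form in each member? Where does each step end?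

Convention for these notes: energies are given in electronic energy at ωB97M-V/def2-TZVP//B3LYP-D3(BJ)/def2-SVP in the gas phase and a barrier is counted from the separated molecules, unless something else is named. Barrier first. From the phenyl member to the hydroxymethyl member the barrier in electronic energy above the separated molecules at ωB97M-V/def2-TZVP//B3LYP-D3(BJ)/def2-SVP in the gas phase goes down by 1.3 kcal/mol, from 3.0 kcal/mol to 1.7 kcal/mol.

Now the transition states, one bond at a time. The bond to look at now is C7-C5, the one at the atom carrying the group. In the calculation, C7-C5 at the transition state of the hydroxymethyl member, 2.51 Å, is shorter than that bond at the transition state of the phenyl member, 2.58 Å. The other new bond is C1-C9, at the neighbouring alkyne carbon C9. In the optimised structures, C1-C9 at the transition state of the phenyl member, 2.41 Å, is shorter than that bond at the transition state of the hydroxymethyl member, 2.49 Å. Inside the phenyl member, C1-C9 at the transition state of the phenyl member, 2.41 Å, is shorter than C7-C5, 2.58 Å. Inside the hydroxymethyl member, C1-C9 at the transition state of the hydroxymethyl member, 2.49 Å, and C7-C5, 2.51 Å, are about the same.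

Next question: how far has each bond come? In these notes bond orders are Wiberg bond orders in the IAO basis, at B3LYP-D3(BJ)/def2-SVP. For the two forming bonds as a pair, the mean share of their change in bond order that the two forming bonds have made at the transition state of the phenyl member, 20%, and that at the transition state of the hydroxymethyl member, 19%, are about the same. Bond by bond in the hydroxymethyl member, C1-C9 and C7-C5 are about equally far along at the transition state of the hydroxymethyl member. How evenly do the two change in each member? The synchronicity at the transition state of the hydroxymethyl member, 0.98, is larger than that at the transition state of the phenyl member, 0.84. On the position along the path, the transition state is early in both members.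

At the end of the step stands the product ring, and the reaction energy in electronic energy between the separate, relaxed molecules of the two sides at ωB97M-V/def2-TZVP//B3LYP-D3(BJ)/def2-SVP in the gas phase for the phenyl member, -85.0 kcal/mol, is higher than that for the hydroxymethyl member, -86.7 kcal/mol. For the same pair, the barrier in electronic energy above the separated molecules at B3LYP-D3(BJ)/def2-SVP in the gas phase for the phenyl member, 0.7 kcal/mol, and that for the hydroxymethyl member, -0.1 kcal/mol, are about the same.

And the C1-C9 distance at the transition state, beside the barrier?

In this pair the lower barrier in electronic energy above the separated molecules at ωB97M-V/def2-TZVP//B3LYP-D3(BJ)/def2-SVP in the gas phase goes with the longer C1-C9 distance at the transition state.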